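Exam question: in `CCC[C@@H:5]1[CH2:8][CH2:2][C:1]1=O>>CCC[CH:5]=[CH2:8].O=[C:1]=[CH2:2]`, which bonds have to break, which become double, and what stands on each side?

The step drawn here, read from left to right, is a [2+2] cycloreversion of a cyclobutanone to a ketene and an alkene.

C2-C8 and C5-C1 are the two bonds that break. C2-C1 rises to a double bond, and C8-C5 rises to a double bond. The reactant `CCC[C@@H:5]1[CH2:8][CH2:2][C:1]1=O` is a four-membered carbon ring bearing a ketone group. Its carbonyl carbon is C1, bonded to C2 and C5, and C8 links C5 to C2. C2 and C8 are methylene carbons, while C5 bears a propyl chain and one hydrogen and is a stereocentre. Two molecules stand on the product side. The ketene `[CH2:2]=[C:1]=O` holds C1, C2 and the oxygen, with C1 doubly bonded to both neighbours. The alkene `[CH2:8]=[CH:5]CCC` is an unbranched chain of five carbons, with C8 as its methylene end. In it C5 has three neighbours, and the stereocentre is gone.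

By reaction energy is meant the difference between the separate, relaxed molecules of the two sides; the energies are electronic, in the gas phase; both levels are run on one set of geometries, from B3LYP-D3(BJ)/def2-SVP. From M06-2X/def2-TZVP to ωB97M-V/def2-TZVP this step's reaction energy goes from 24.8 kcal/mol to 27.0 kcal/mol; the shift is +2.2 kcal/mol. Within the class, over 53 counted steps, the median shift is +2.3 kcal/mol and eight of ten fall between +2.0 kcal/mol and +2.7 kcal/mol; this step, one of those counted, lies inside that span. As to a further step of the class, the estimate of the reaction energy at ωB97M-V/def2-TZVP is the value at M06-2X/def2-TZVP plus 2.3 kcal/mol, usually to within 0.4 kcal/mol (how far the span above reaches from its median); the margin is on the shift between the two levels alone, not on how accurate either level is. Applied to this step, the rule turns 24.8 kcal/mol into 27.1 kcal/mol (plus 2.3 kcal/mol); the value computed at ωB97M-V/def2-TZVP is 27.0 kcal/mol; the difference, 0.1 kcal/mol, is inside the margin.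

How often such an estimate holds was counted on some computed cases of the class; for further cases it may hold less often.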